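How does `CC1(C)[CH:2]2[C:9](C)(N)[C:7]12[NH2:3]>>CC(C)(/[CH:2]=[C:9](/C)N)[C-:7]=[NH2+:3]` run, and how high is its barrier?

Let us read the drawing before anything else. C7 carries an amino group, and its nitrogen is N3. The neighbouring C9 carries a methyl group and another amino group. C2 carries a single hydrogen. C7 and C2 are bonded to each other, and both are also bonded to a carbon that bears two methyl groups. C9 is bonded to both C7 and C2 as well. The reactant therefore holds two three-membered rings that share the C7-C2 bond: one is closed by C9, the other by the dimethyl carbon. So C7 starts out with four neighbours among the heavy atoms: C9, C2, N3 and the dimethyl carbon.

Now compare the right-hand side of the arrow. C7 is attached to the dimethyl carbon and to N3, and no ring remains. C7-C9 breaks and C7-C2 breaks. C9-C2 rises to a double bond, with the methyl and amino groups still on C9. C7-N3 gains double-bond character, and the drawing puts a formal negative charge on C7 and a formal positive charge on N3. C7 leaves the ring it shared with C9 and C2, and C7-N3 stands outside that ring.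

From the structures alone, one would expect the bond shared by the two rings to be the fragile spot. The forecaster reasoned that release of ring tension should drive the reaction. It reasoned that the amino group on C7 should ease the formation of the new centre there. It argued that the amino group on C9 should help the new double bond. The forecaster concluded that the barrier should stay below that of an ordinary ring extrusion. It reasoned that C7-C2 should stretch and break ahead of C7-C9. The forecaster judged that the transition state should sit near the middle of the path. It expected a single concerted but asynchronous stage without a lingering intermediate.

Two conventions come before the numbers. Energies are given in electronic energy at B3LYP-D3(BJ)/def2-SVP in the gas phase, unless something else is named, and a barrier is counted from the minimum at the reactant end of the path. By bond order is meant the Wiberg bond order in the IAO basis.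

Now walk along the path and watch the two ring bonds at C7 that give way. Look at how far they have gone on the climb: at 25% of the stretch of the path in which the bonds change the electronic energy at B3LYP-D3(BJ)/def2-SVP in the gas phase is 22.4 kcal/mol above the minimum at the reactant end of the path, with C7-C9 at 2.06 Å (bond order 0.39), C7-C2 at 1.87 Å (0.48). Where does the saddle point lie? The transition state comes at 26% of the stretch of the path in which the bonds change. The climb to that saddle point comes out as a 22.4 kcal/mol barrier in electronic energy above the minimum at the reactant end of the path at B3LYP-D3(BJ)/def2-SVP in the gas phase. Beside it stands a 24.5 kcal/mol barrier in electronic energy above the minimum at the reactant end of the path at ωB97M-V/def2-TZVP//B3LYP-D3(BJ)/def2-SVP in the gas phase. On the height of the climb, the blind forecast of 27.0 kcal/mol for the barrier in electronic energy above the minimum at the reactant end of the path at B3LYP-D3(BJ)/def2-SVP in the gas phase lies 4.6 kcal/mol over the calculated value. The blind forecast that the transition state would be central holds: judged by how far the bond changes have come, the transition state is central.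

Do the two bonds at C7 change together or one after the other? Each bond can be timed on its own. C7-C9 reaches half of its change at 22% of the stretch of the path in which the bonds change, and C7-C2 reaches half of its change at 27% of that stretch. The blind forecast that C7-C2 would change before C7-C9 along the path has the numbers leaning against it: they put C7-C9 ahead, though not by enough on every measure for a firm call.

How many stages does the path have? The forecast that the path would run in one stage holds: the path runs in one stage.

Now go on past the saddle point and look at the same two bonds again: at 49% of the stretch of the path in which the bonds change the electronic energy at B3LYP-D3(BJ)/def2-SVP in the gas phase is 16.7 kcal/mol above the minimum at the reactant end of the path, with C7-C9 at 2.53 Å (bond order 0.10), C7-C2 at 2.14 Å (0.18). At 49% of that stretch the path is not yet at its end: the energy there lies 20.3 kcal/mol above the minimum at the product end of the path. Over the whole step the calculation gives a reaction energy of -3.6 kcal/mol in electronic energy between the minima at the two ends of the path at B3LYP-D3(BJ)/def2-SVP in the gas phase.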